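Here is the step as drawn: `N[C:8](=O)[CH3:5].N[OH:9]>>[CH4:5].N[O:9][C:8](N)=O`. What sits on the reacting atoms? In acetamide, C8 is a carbonyl carbon: it bears a doubly bonded oxygen, an amino group and the methyl carbon C5, and C5 carries three hydrogens. In hydroxylamine, O9 bears H9 and is joined to an amino group. This step is classed by the bonds that change in it: a carbon-hydrogen bond forms, a carbon-oxygen bond forms, a carbon-carbon bond breaks and a hydrogen-oxygen bond breaks; the other members are steps that start from two molecules, taken from a public data set and computed anew, that share this pattern. The sorting looks at the changing bonds and at which of them share an atom, at nothing beyond in the molecules; the members hold up to 10 non-hydrogen atoms.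

You can put labels on those four changes straight away. Which bonds give way? C5-C8 breaks, the single bond between the methyl carbon and the carbonyl carbon, and O9-H9 breaks, the bond to the one hydrogen on O9. Which bonds are new? C5-H9 forms on the methyl carbon, and C8-O9 forms at the carbonyl carbon. What shape do the reacting atoms take? At the saddle point they form a ring of four atoms. And what comes out? Two new molecules: methane, where C5 now bears four hydrogens, the former H9 among them, and a carbonyl compound in which C8 bears O9 in place of the methyl carbon, with O9 now linking C8 to its amino group.

In this class two molecules meet at the saddle point; level, geometries and harmonic frequencies: B3LYP-D3(BJ)/def2-SVP, gas phase; both barriers count from the separated molecules. A barrier with zero-point energy is the electronic barrier plus the change in the energy that vibrations retain at absolute zero. A correction of -2.6 kcal/mol leads from this step's barrier of 64.1 kcal/mol in electronic energy to 61.5 kcal/mol with zero-point energy. In the 66 steps counted for this class the median correction is -3.2 kcal/mol, four in five from -4.1 kcal/mol to -1.3 kcal/mol; this step's correction lies inside that range. The rule to carry over: electronic barrier less 3.2 kcal/mol gives the barrier with zero-point energy, within 1.9 kcal/mol for at least four in five counted steps. What the median correction gives here, 60.9 kcal/mol, misses the computed 61.5 kcal/mol by 0.6 kcal/mol: inside the margin. With the geometries unchanged, a better level, ωB97M-V/def2-TZVP, gives this step an electronic barrier of 74.4 kcal/mol.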